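How much does the barrier of this step depend on the way it is computed, and what do I allow for on a next step of its class?

Take the groups at the reacting atoms, as they stand in `C/[N:5]=[CH:7]/[CH:8]=[CH:9]\[O:3][C:4](=O)N1CCOCC1>>C[N:5](/[CH:7]=[CH:8]\[CH:9]=[O:3])[C:4](=O)N1CCOCC1`. As drawn, from left to right, this step is a 1,5-shift of an acyl group from oxygen to nitrogen. The acyl group is built on a carbonyl carbon, C4, which bears a doubly bonded oxygen and the ring nitrogen of a morpholine, and in the reactant its remaining bond runs to O3. O3 sits on C9, and a three-carbon chain of C9, C8 and C7 leads to N5. N5 carries a methyl group, and C7, C8 and C9 each carry one hydrogen. In the step, O3-C4 breaks and N5-C4 forms. N5-C7 drops to a single bond, C7-C8 rises to a double bond, C8-C9 drops to a single bond, and C9-O3 rises to a double bond. In the product, N5 bears the methyl group, C7 and the acyl group, which makes it a urea nitrogen, and C9 is an aldehyde carbon with O3 as its carbonyl oxygen.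

On geometries from B3LYP-D3(BJ)/def2-SVP throughout: electronic energies in the gas phase, with barriers from the reactant at its lowest located minimum. The barrier of this step: 22.0 kcal/mol at M06-2X/def2-TZVP; 20.4 kcal/mol at ωB97M-V/def2-TZVP; the move, -1.6 kcal/mol. For that change the class's median is -0.9 kcal/mol over 146 steps computed alike; eight of ten lie between -1.8 kcal/mol and -0.5 kcal/mol; this step lies inside that span. What carries over to a next step computed alike is the barrier at M06-2X/def2-TZVP plus the class's median, with an allowance of 0.9 kcal/mol, as an estimate of the barrier at ωB97M-V/def2-TZVP: it held in eight of ten or more of these steps. This step's own two misses: 1.6 kcal/mol with nothing added, 0.7 kcal/mol with the median added (21.1 kcal/mol against 20.4 kcal/mol); the second is within the allowance. This step is one of the 146 steps counted.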